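`CO[c:8]1o[cH:9][cH:7][cH:1]1.C/[N:4]=[CH:3]/c1ccoc1`

Student: How high is the barrier of this step, and how far does that number differ from one level of theory to another?

Tutor: Start with the ring of atoms in which the bonds change: at the saddle point it holds six atoms, C8, C1, C7, C9, C3 and N4. Now look at the structures behind that ring. The step as drawn is `CO[c:8]1o[cH:9][cH:7][cH:1]1.C/[N:4]=[CH:3]/c1ccoc1>>CO[C@:8]12O[C@H:9]([CH:7]=[CH:1]1)[C@@H:3](c1ccoc1)[N:4]2C`. The step drawn here, read from left to right, is a hetero-Diels-Alder reaction of a diene with a heterodienophile. Go through the left side atom by atom. In `CO[c:8]1[cH:1][cH:7][cH:9]o1`, C8 carries the methoxy group and C9 carries a hydrogen, both are bonded to the ring oxygen, and C1 and C7 lie between them. In `C/[N:4]=[CH:3]/c1ccoc1`, C3 carries a second furan ring, N4 carries a methyl group, and the two are joined by a double bond.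

Two bonds form, C9-C3 and C8-N4. C3-N4 drops to a single bond, C9-C7 and C1-C8 each drop to a single bond, and C7-C1 rises to a double bond. In the product `CO[C@@:8]12[CH:1]=[CH:7][C@@H:9](O1)[C@@H:3](c1ccoc1)[N:4]2C`, the furan oxygen bridges C8 and C9. The transition state of this step is exo.

The calculation located the saddle point and the minima on both sides at B3LYP-D3(BJ)/def2-SVP, and each further level is a single point on those same structures. What is open? How high is the barrier, does the product side lie above or below the separated molecules, and how far do these numbers differ between levels?

The setting, unless another is named: electronic energy, B3LYP-D3(BJ)/def2-SVP, the gas phase, with a barrier measured from the separated molecules. The step has a barrier that comes to 19.9 kcal/mol above the separated molecules, in electronic energy at B3LYP-D3(BJ)/def2-SVP in the gas phase. Alongside it stands a reaction energy of -3.0 kcal/mol between the separate, relaxed molecules of the two sides, in electronic energy at B3LYP-D3(BJ)/def2-SVP in the gas phase.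

Take B3LYP/def2-SVP next, which keeps the basis set. The step then has a barrier that comes to 30.6 kcal/mol above the separated molecules, in electronic energy at B3LYP/def2-SVP//B3LYP-D3(BJ)/def2-SVP in the gas phase. Its two sides are separated by a reaction energy of 7.4 kcal/mol between the separate, relaxed molecules of the two sides, in electronic energy at B3LYP/def2-SVP//B3LYP-D3(BJ)/def2-SVP in the gas phase. Set against B3LYP-D3(BJ)/def2-SVP, B3LYP/def2-SVP//B3LYP-D3(BJ)/def2-SVP raises the barrier, counted from the separated molecules, by 10.7 kcal/mol; both barriers are in electronic energy in the gas phase.

The two remaining levels differ from the geometry's own level in functional and in basis set at once. Take PBE0-D3(BJ)/def2-TZVP now. On the same structures the step has a barrier that comes to 20.5 kcal/mol above the separated molecules, in electronic energy at PBE0-D3(BJ)/def2-TZVP//B3LYP-D3(BJ)/def2-SVP in the gas phase. Its two sides are separated by a reaction energy of -6.6 kcal/mol between the separate, relaxed molecules of the two sides, in electronic energy at PBE0-D3(BJ)/def2-TZVP//B3LYP-D3(BJ)/def2-SVP in the gas phase. Set against B3LYP-D3(BJ)/def2-SVP, PBE0-D3(BJ)/def2-TZVP//B3LYP-D3(BJ)/def2-SVP moves the barrier, counted from the separated molecules, by 0.6 kcal/mol: the two values count as about the same; both barriers are in electronic energy in the gas phase.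

That leaves ωB97X-D/6-311+G(d,p). Here the step has a barrier that comes to 23.3 kcal/mol above the separated molecules, in electronic energy at ωB97X-D/6-311+G(d,p)//B3LYP-D3(BJ)/def2-SVP in the gas phase. Beside it stands a reaction energy of -6.9 kcal/mol between the separate, relaxed molecules of the two sides, in electronic energy at ωB97X-D/6-311+G(d,p)//B3LYP-D3(BJ)/def2-SVP in the gas phase. Set against B3LYP-D3(BJ)/def2-SVP, ωB97X-D/6-311+G(d,p)//B3LYP-D3(BJ)/def2-SVP raises the barrier, counted from the separated molecules, by 3.4 kcal/mol; both barriers are in electronic energy in the gas phase.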